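Here is the step for today, with the reacting atoms labelled: `CO[C:3]1=[N:9][C@@H:2](c2ccoc2)[CH2:1]1>>CO[C:3](/[N:9]=[CH:2]/c1ccoc1)=[CH2:1]`. What sits on those atoms as drawn? Start at C3: it carries a methoxy group through its oxygen and has no hydrogen. Go on to N9, which bears no substituent at all. C2 carries one hydrogen and a furan ring, and that ring is joined through a carbon that has no bond to the ring oxygen. C1 is a plain methylene carbon with two hydrogens. Note also that C2 is drawn with a defined configuration in the reactant.

What are the two molecules, then? The reactant is a four-membered ring of three carbons and one nitrogen, with one double bond in the ring. The product is an open chain with two double bonds, and it holds the same atoms as the reactant, so the two are isomers.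

The step drawn here, read from left to right, is a four-electron ring opening of a 1-azetine.

Which bonds change? Read across the labels, one bond at a time. C1-C2 breaks, and it is the one bond drawn as breaking. No bond between a new pair of atoms forms anywhere in the step. C1-C3 rises to a double bond. N9-C2 rises to a double bond as well. C3-N9 drops to a single bond.

Where does that leave the atoms? Walk along the product and you meet them in the order C1, C3, N9, C2. C1 is now a terminal methylene, doubly bonded to C3. C3 still carries the methoxy group and is singly bonded to N9. N9 is doubly bonded to C2. The two ends of this chain are C1 and C2, the pair that were bonded to each other in the ring.

And the groups you listed at the start? They stay where they were. The methoxy group remains on C3, and the furan ring and the hydrogen remain on C2. No bond inside the furan ring or the methoxy group is among those that change. The defined configuration at C2 is gone in the product, where C2 is a doubly bonded carbon.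

How far a bond has come means the share that it has made of its change in Wiberg bond order between the path's two ends; energies are electronic, at B3LYP-D3(BJ)/def2-SVP, in the gas phase, counted from the minimum at the reactant end of the path. 28.7 kcal/mol up to the saddle point, -1.3 kcal/mol from end to end of the path. The saddle point has C1-C2 at 2.16 Å (bond order 0.53). 48%: so far the breaking bond has come at the saddle point; over 284 steps of the class, computed alike, the median is 46%, and the middle eight tenths run from 44% to 50%: this step lies inside that span. Halved at the median of their reaction energies, -6.2 kcal/mol, these steps show a median of 45% at the saddle points of the more downhill half and of 47% in the other half: in this class the bonds have come less far at the saddle points of the more downhill steps; this step is of the less downhill half. Its class beside two others computed alike, in the order of their median reaction energies; each gives that median and the median of how far the bonds have come at the saddle points: 67 steps of the kind an allylboration of an aldehyde: -36.4 kcal/mol, 38%; 162 steps of the kind a [3,3]-sigmatropic rearrangement of an allylic cyanate or thiocyanate to an isocyanate or isothiocyanate: -29.8 kcal/mol, 38%; this step's own class, 284 steps: -6.2 kcal/mol, 46%. Eight of ten or more of the steps of this step's class keep within 4 points of its median; allow for as much on a next step of the class; less far the more downhill that next step is. On the same geometries the more reliable ωB97M-V/def2-TZVP gives this step a barrier of 33.8 kcal/mol and a reaction energy of +5.4 kcal/mol. In electronic energy the path therefore ends above its start, not below. A path's ends need not be the lowest conformers: between the lowest located minima of the two sides, ωB97M-V/def2-TZVP gives an electronic reaction energy of +0.9 kcal/mol. At ωB97M-V/def2-TZVP the median reaction energy for this step's class would be about -1 kcal/mol in place of -6.2 kcal/mol.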